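Question: how does `COC(=O)NN=C(N)N` rearrange to `COC(N)(N)N1NC1=O`, in which sequence do its bonds change, and how high is the barrier?

Read the structures as drawn, `C[O:9][C:4](=O)N[N:7]=[C:1](N)N>>C[O:9][C:1](N)(N)[N:7]1N[C:4]1=O`. C4 is a carbonyl carbon that carries the methoxy oxygen O9 on one side and an unlabelled nitrogen with one hydrogen on the other. That nitrogen is bonded to N7, and N7 is doubly bonded to C1, which bears two amino groups. In the product N7, its neighbouring nitrogen and C4 make up a three-membered ring, the carbonyl oxygen stays on C4, and C1 holds the two amino groups, N7 and the methoxy oxygen. Four changes can be read from this. A new bond C4-N7 forms. A new bond C1-O9 forms. The bond C4-O9 breaks. The double bond C1-N7 drops to a single bond. The reacting atoms C4, N7, C1 and O9 make a ring of four atoms at the transition state.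

The forecaster reasoned that C4 is the electrophilic site and that N7 is a nucleophilic nitrogen. It reasoned that N7 would therefore swing toward C4 as the opening motion. The bond from C4 to the methoxy oxygen was expected to stretch only once C4 had become pyramidal, and the oxygen should then pass over to C1. The forecaster pictured two recognizable stages around one transition state, an addition and then an oxygen transfer. The forecaster thought that the conjugation of the reactant would be destroyed and that the product would lie high in energy, so the transition state should be late. With nothing to assist the oxygen transfer, the barrier should be very high in the forecaster's view.

Now the path itself, from the reactant end onward. Two conventions come in here. For the energies, what follows is electronic energy at B3LYP-D3(BJ)/def2-SVP in the gas phase wherever nothing else is named, with each barrier counted from the minimum at the reactant end of the path. For the bonds, the bond orders are of Wiberg's kind, in the IAO basis.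

The place to look in the opening part of the stretch is the gap between N7 and the carbonyl carbon, next to the position of the methoxy oxygen: the calculation finds that at 25% of the stretch of the path in which the bonds change the electronic energy at B3LYP-D3(BJ)/def2-SVP in the gas phase is 63.9 kcal/mol above the minimum at the reactant end of the path, with C4-N7 at 1.79 Å (bond order 0.31), C1-O9 at 2.33 Å (0.03), C4-O9 at 1.48 Å (0.82).

Next comes the question of where the top of the path lies. By the calculation, the transition state comes at 60% of the stretch of the path in which the bonds change. The climb to it comes out as a barrier of 82.0 kcal/mol in electronic energy above the minimum at the reactant end of the path at B3LYP-D3(BJ)/def2-SVP in the gas phase. On the same geometries the calculation gives a barrier of 82.4 kcal/mol in electronic energy above the minimum at the reactant end of the path at ωB97M-V/def2-TZVP//B3LYP-D3(BJ)/def2-SVP in the gas phase. On the height: the blind forecast of 60.0 kcal/mol for the barrier in electronic energy above the minimum at the reactant end of the path at B3LYP-D3(BJ)/def2-SVP in the gas phase came out 22.0 kcal/mol too low. On the position of the saddle point: the blind forecast that the transition state would be late does not hold: judged by how far the bond changes have come, the transition state is central.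

Beyond the top, what remains to look at is where the methoxy oxygen has arrived and what has become of the three-membered ring: the calculation finds that at 98% of the stretch of the path in which the bonds change the electronic energy at B3LYP-D3(BJ)/def2-SVP in the gas phase is 67.8 kcal/mol above the minimum at the reactant end of the path, with C4-N7 at 1.40 Å (bond order 0.96), C1-O9 at 1.50 Å (0.81), C4-O9 at 2.40 Å (0.02).

Do the two new bonds change at one pace? As for the two forming bonds, along the path C1-O9 lags behind C4-N7. On the ring-closing bond and the breaking bond: the blind forecast that C4-N7 would change before C4-O9 along the path has the numbers leaning for it: they put C4-N7 ahead in the opening part of the stretch, though not by enough on every measure for a firm call. On the shape of the path: the forecast that the path would run in two stages does not hold: the path runs in one stage.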